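How does this methoxy aldehyde come apart into three molecules, and what does the path look like along the way?

Let us begin with what the drawing gives us. The reactant is `CO[C@@H:8]([CH3:7])[CH:9]=[O:6]`. Its aldehyde carbon is C9, which carries O6 and the hydrogen H9. Next to it stands C8, which bears the methoxy group, one hydrogen and the methyl carbon C7. H7 is one of the three hydrogens on that methyl carbon. So H7 and H9 sit on the two carbons joined to C8.

The reaction as labelled runs `CO[C@H:8]([CH:9]=[O:6])[CH3:7]>>[O+:6]#[C-:9].CO[CH:8]=[CH2:7].[H][H]`. Read across the arrow and count the changes. H7-H9 forms. C9-H9, C7-H7 and C8-C9 break, so one bond forms and three break. C9 loses its bond to H9 and its bond to C8, and it stays bonded to O6 alone. C9-O6 goes from the double bond of the aldehyde to the triple bond drawn in carbon monoxide, `[C-:9]#[O+:6]`. C8-C7 rises to a double bond, which gives the enol ether `[CH2:7]=[CH:8]OC`, with the methoxy group still on C8. H7 and H9 leave as dihydrogen, `[H][H]`. The methoxy group itself is a spectator: none of its bonds stands among the changes. Five of the six named atoms, H7, C7, C8, C9 and H9, form the ring of the transition state, and C9-O6 lies outside it.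

What would one foresee from these structures alone? The forecaster reasoned that two carbon-hydrogen bonds would have to loosen before the contact between the hydrogens paid anything back. The forecaster judged this kind of step to be among the most costly of concerted steps. Carbon monoxide would be a poor partner until C8-C9 had gone. The forecaster concluded that H7-H9 should change before C8-C9. The forecaster pictured a path in two stages through the one saddle. The forecaster reasoned that an uphill energy change and so much bond reorganisation would place the transition state late.

Now let us walk the path, after fixing two conventions. Unless something else is named, an energy here is an electronic energy at B3LYP-D3(BJ)/def2-SVP in the gas phase, and a barrier is counted from the minimum at the reactant end of the path. For the bonds, by bond order is meant the Wiberg bond order in the IAO basis, by charge the IAO charge.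

Four bonds are worth watching: H7-H9, C9-H9, C7-H7 and C8-C9. Read each stop in the same way, a length and then a bond order in brackets. Our first stop lies on the climb. 24% into the stretch of the path in which the bonds change, the electronic energy at B3LYP-D3(BJ)/def2-SVP in the gas phase stands at 39.0 kcal/mol above the minimum at the reactant end of the path; H7-H9 is 1.74 Å long (bond order 0.02), C9-H9 is 1.15 Å long (0.87), C7-H7 is 1.11 Å long (0.92), C8-C9 is 2.07 Å long (0.67).

Where does the transition state lie? The transition state comes at 58% of the stretch of the path in which the bonds change. The blind forecast that the transition state would be late does not hold: judged by how far the bond changes have come, the transition state is central.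

How high is that saddle point? The calculation assigns it a barrier in electronic energy above the minimum at the reactant end of the path at B3LYP-D3(BJ)/def2-SVP in the gas phase that comes to 72.2 kcal/mol. Beside that value stands a barrier in electronic energy above the minimum at the reactant end of the path at ωB97M-V/def2-TZVP//B3LYP-D3(BJ)/def2-SVP in the gas phase that comes to 77.7 kcal/mol. As for the height, the blind forecast of 75.0 kcal/mol for the barrier in electronic energy above the minimum at the reactant end of the path at B3LYP-D3(BJ)/def2-SVP in the gas phase lies 2.8 kcal/mol over the calculated value.

Next, do the bonds move at one moment or one after another? Along the path C9-H9 and C7-H7 change together. For that pair, C9-H9 reaches half of its change at 55% of the stretch of the path in which the bonds change, and C7-H7 reaches half of its change at 56% of that stretch. The remaining two bonds have their own marks: H7-H9 reaches half of its change at 59% of that stretch, and C8-C9 reaches half of its change at 48% of that stretch. Now the sequence of those two. The blind forecast that H7-H9 would change before C8-C9 along the path has the numbers leaning against it: they put C8-C9 ahead, though not by enough on every measure for a firm call. The overall shape of the path comes next. The forecast that the path would run in two stages does not hold: the path has a single stage.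

Finally, go to the other side of the saddle. Try this at the next stop: set each length beside the one you read at the stop on the climb, and do the same with each bond order. 99% into the stretch of the path in which the bonds change, the electronic energy at B3LYP-D3(BJ)/def2-SVP in the gas phase stands at 53.8 kcal/mol above the minimum at the reactant end of the path; H7-H9 is 0.76 Å long (bond order 0.93), C9-H9 is 2.22 Å long (0.03), C7-H7 is 2.10 Å long (0.04), C8-C9 is 2.45 Å long (0.08). The point at 99% of that stretch is not the path's end: its energy stands 13.6 kcal/mol above the minimum at the product end of the path. The whole step carries a reaction energy in electronic energy between the minima at the two ends of the path at B3LYP-D3(BJ)/def2-SVP in the gas phase that comes to 40.2 kcal/mol.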